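`Cl[C:2]([CH:10]=[C:7]=[O:8])=[O:9].[CH2:4]=[O:5]>>Cl[C:2]1=[CH:10][C:7](=[O:8])[O:5][CH2:4][O:9]1`

`Brc1ccc([C:2]([CH:10]=[C:7]=[O:8])=[O:9])cc1.[CH2:4]=[O:5]>>Brc1ccc([C:2]2=[CH:10][C:7](=[O:8])[O:5][CH2:4][O:9]2)cc1`

Taken from left to right as drawn, the one reaction is a [4+2] cycloaddition of an alpha-oxoketene with a carbonyl compound to a 1,3-dioxin-4-one and so is the other.

A single group changes between the two structures: the chloro member has a chlorine atom on C2, and the 4-bromophenyl member has a 4-bromophenyl group there, bonded through the ring carbon opposite the bromine. On the left-hand side of each reaction stand two molecules. One carries that group on C2, which is double-bonded to O9 and single-bonded to C10; C10 is double-bonded to C7, and C7 to O8. The other is the same in both reactions: a methylene end, C4, double-bonded to O5. The right-hand side is one molecule with a six-membered ring. That ring runs through C2, C10, C7, O5, C4 and O9 and back to C2. Two bonds are new: O9-C4 forms and C7-O5 forms. C2-C10 rises to a double bond. O9-C2, C10-C7 and C4-O5 each drop to a single bond. No pair of atoms bonded on the left-hand side stands unbonded on the right-hand side. The changed group sits on C2 on both sides, an atom whose bonds change. O9 and C10 are next to that atom. C7, O5 and C4 lie further off.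

Two reaction energies within 1.0 kcal/mol of each other are too close to call; otherwise the more negative one is named as the lower; structures are not part of the comparison: reactants and products are the gas-phase ones in both media; the level B3LYP-D3(BJ)/def2-SVP and electronic energy are common to the four reaction energies; right-hand side less left-hand side, taken between the separate, relaxed molecules of the two sides: that is either member's reaction energy.

For the reaction energy in the gas phase the calculation returns -24.5 kcal/mol for the chloro member and -36.7 kcal/mol for the 4-bromophenyl member; the two differ by 12.2 kcal/mol, with the 4-bromophenyl member the lower.

The chloro member's reaction energy in a conductor-like polarizable continuum model of toluene amounts to -24.1 kcal/mol, the 4-bromophenyl member's to -36.2 kcal/mol; the two differ by 12.1 kcal/mol, with the 4-bromophenyl member the lower.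

The 4-bromophenyl member's reaction energy less the chloro member's equals the energy of an exchange on paper, in which the 4-bromophenyl member's reaction runs forwards and the chloro member's backwards.

As the medium changes, the chloro member's reaction energy shifts by +0.4 kcal/mol, the 4-bromophenyl member's by +0.5 kcal/mol; the difference was -12.2 kcal/mol and becomes -12.1 kcal/mol: a change of 0.1 kcal/mol.

From 468 reactions of this class 824 pairs were formed and counted: the median shift of a reaction energy is 0.9 kcal/mol in size, the median change of a difference 0.3 kcal/mol; eight in ten differences change by 0.6 kcal/mol or less; a lower member is named in the gas phase in 551 pairs; in the conductor-like model of toluene that member stays lower in 524, gives way in none, and the call is too close in 27; this pair was itself counted.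

For a pair of the class that was not counted, carry the difference in the gas phase over unchanged; eight times out of ten the difference in the conductor-like model of toluene lies within 0.6 kcal/mol of that; the lower member stays the lower in 524 of 551 pairs that can be ranked; one reaction energy alone shifts by 0.9 kcal/mol in the median, at least double the 0.3 kcal/mol of a difference; the 0.6 kcal/mol reflects how the differences scatter, not how accurate the continuum model is.

The rule, applied to this pair, misses by 0.1 kcal/mol, within the 0.6 kcal/mol allowed; in the gas phase as in the conductor-like model of toluene, the lower reaction energy belongs to the 4-bromophenyl member.

How often such an estimate holds was counted on some computed cases of the class; for further cases it may hold less often.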